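`COC[N:3]=[N+:9]=[N-:7].Fc1ccccc1[C:5]#[CH:8]`

How high is the barrier of the step below, and how far does its number differ from level to level?

N3, the nitrogen at one end of the azide chain, carries a methoxymethyl group, with one methylene carbon between N3 and the oxygen. N9 stands in the middle of the chain with the formal positive charge, and N7 at the open end with the formal negative charge. In the alkyne, C5 carries a fluorophenyl ring directly, and the fluorine stands on the ring carbon next to the one bonded to C5. C8 is the end carbon of the alkyne and carries one hydrogen.

The step as drawn is `COC[N:3]=[N+:9]=[N-:7].Fc1ccccc1[C:5]#[CH:8]>>COC[n:3]1[n:9][n:7][c:5](-c2ccccc2F)[cH:8]1`.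

As drawn, from left to right, this step is a 1,3-dipolar cycloaddition of an azide to an alkyne.

Two bonds form, N3-C8 and N7-C5, and a five-membered ring of three nitrogens and two carbons closes. N3 keeps the methoxymethyl group, C5 keeps the aryl ring, and C8 keeps its hydrogen. N9-N7 and C8-C5 both end up as ring bonds, and the product has no formal charges.

The saddle point and the minima on both sides were optimised at B3LYP-D3(BJ)/def2-SVP, and every other level here is a single point on those structures. How high does the saddle point stand, and how much energy separates the two sides?

The level here is B3LYP-D3(BJ)/def2-SVP in the gas phase and the kind of energy electronic energy, save where another is named; a barrier is measured from the separated molecules.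

For the saddle point the calculation yields a barrier of 13.8 kcal/mol at B3LYP-D3(BJ)/def2-SVP in the gas phase, in electronic energy, above the separated molecules. Between the two sides it places a -77.5 kcal/mol reaction energy at B3LYP-D3(BJ)/def2-SVP in the gas phase, in electronic energy, between the separate, relaxed molecules of the two sides.

What remains when the dispersion term is left off and the basis set stays? The answer for the saddle point is a barrier of 20.7 kcal/mol at B3LYP/def2-SVP//B3LYP-D3(BJ)/def2-SVP in the gas phase, in electronic energy, above the separated molecules. For the two sides, the same single points yield a -71.5 kcal/mol reaction energy at B3LYP/def2-SVP//B3LYP-D3(BJ)/def2-SVP in the gas phase, in electronic energy, between the separate, relaxed molecules of the two sides. At B3LYP-D3(BJ)/def2-SVP, in electronic energy, the D3(BJ) dispersion term lowers the barrier, counted from the separated molecules, by 6.9 kcal/mol.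

Now the basis set alone is exchanged, with the functional and the dispersion term kept. This single point places the saddle point at a barrier of 12.9 kcal/mol at B3LYP-D3(BJ)/6-31G(d)//B3LYP-D3(BJ)/def2-SVP in the gas phase, in electronic energy, above the separated molecules. The step as a whole comes out with a -78.5 kcal/mol reaction energy at B3LYP-D3(BJ)/6-31G(d)//B3LYP-D3(BJ)/def2-SVP in the gas phase, in electronic energy, between the separate, relaxed molecules of the two sides. From B3LYP-D3(BJ)/def2-SVP to B3LYP-D3(BJ)/6-31G(d)//B3LYP-D3(BJ)/def2-SVP the barrier, counted from the separated molecules, moves by 0.9 kcal/mol, which counts as about the same; both barriers are in electronic energy in the gas phase.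

What happens to the number when functional and basis set are both exchanged? The saddle point now stands at a barrier of 17.4 kcal/mol at PBE0-D3(BJ)/def2-TZVP//B3LYP-D3(BJ)/def2-SVP in the gas phase, in electronic energy, above the separated molecules. The two sides are separated by a -79.6 kcal/mol reaction energy at PBE0-D3(BJ)/def2-TZVP//B3LYP-D3(BJ)/def2-SVP in the gas phase, in electronic energy, between the separate, relaxed molecules of the two sides. From B3LYP-D3(BJ)/def2-SVP to PBE0-D3(BJ)/def2-TZVP//B3LYP-D3(BJ)/def2-SVP the barrier, counted from the separated molecules, rises by 3.6 kcal/mol; both barriers are in electronic energy in the gas phase.

One further functional, with its own basis set, closes the series. Its single point puts the saddle point at a barrier of 19.5 kcal/mol at ωB97X-D/6-311+G(d,p)//B3LYP-D3(BJ)/def2-SVP in the gas phase, in electronic energy, above the separated molecules. For the step as a whole it yields a -77.9 kcal/mol reaction energy at ωB97X-D/6-311+G(d,p)//B3LYP-D3(BJ)/def2-SVP in the gas phase, in electronic energy, between the separate, relaxed molecules of the two sides. From B3LYP-D3(BJ)/def2-SVP to ωB97X-D/6-311+G(d,p)//B3LYP-D3(BJ)/def2-SVP the barrier, counted from the separated molecules, rises by 5.7 kcal/mol; both barriers are in electronic energy in the gas phase.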